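How high is the climb when a hydrogen and a sulfur have to meet the two ends of one triple bond?

The step as drawn is `CC(C)(CC#N)[C:3]#[CH:1].C[S:2][OH:4]>>CC(C)(CC#N)/[CH:3]=[CH:1]/[S@@:2](C)=[O:4]`. The step drawn here, read from left to right, is a syn addition of a sulfenic acid to an alkyne over five centres, giving the vinyl sulfoxide. Partner A is `[CH:1]#[C:3]C(C)(C)CC#N`, which bears C1 and C3, and partner B is `C[S:2][OH:4]`, which bears S2, O4 and H4.

Start with what the drawing settles. C3 carries a quaternary carbon with two methyl groups and a cyanomethyl arm, and C1 carries its own hydrogen. S2 carries a methyl group and O4, and O4 carries H4. Two bonds form, C3-H4 and C1-S2, and one breaks, O4-H4. C3-C1 is drawn triple on the left and double on the right, and S2-O4 is drawn single on the left and double on the right. H4 has to move from O4 to C3, and S2 has to bond to C1.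

Does the path stop anywhere between the two sides? The path runs in one stage.

How far apart are the reacting atoms at the saddle point? The optimised structure has lengths of 1.47 Å for C3-H4 and 2.34 Å for C1-S2 and 1.15 Å for O4-H4 at the transition state. At the ends of the path stand an O4-H4 distance of 0.98 Å at the reactant end of the path, a C3-H4 distance of 1.10 Å at the product end of the path and a C1-S2 distance of 1.82 Å.

How far has each bond come in electronic terms? The bond orders are of Wiberg's kind, in the IAO basis and the charges are IAO charges, at B3LYP-D3(BJ)/def2-SVP. The saddle point holds a C3-H4 bond order of 0.34 at the transition state, a C1-S2 bond order of 0.42 and an O4-H4 bond order of 0.54. C3-H4 has made 35% of its change in bond order, C1-S2 has made 48% of its change in bond order, and O4-H4 has made 36% of its change in bond order.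

Does the departure of H4 from O4 go hand in hand with its arrival on C3? Along the path O4-H4 and C3-H4 change together, and O4-H4 and C3-H4 are about equally far along at the transition state.

What do the atoms do as the saddle point is crossed? The structure has a single imaginary frequency of 801i cm-1. Of the stretching of the three forming and breaking bonds in the imaginary mode, C3-H4 makes up 58%, and of the stretching of the three forming and breaking bonds in the imaginary mode, O4-H4 makes up 41%. For the remaining bond, of the stretching of the three forming and breaking bonds in the imaginary mode, C1-S2 makes up 1%.

Where between reactant and product does this structure stand? The three forming and breaking bonds have made 40% of their change in bond order on average at the transition state, and this is an early transition state.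

Which partner gives up electrons on the way there? Partner B has given up 0.19 e of charge at the transition state, and partner A has taken up 0.19 e of charge at the transition state. Within partner B, S2 holds 0.33 e on S2 at the reactant end of the path and 0.64 e on S2 at the transition state.

Now the height of the climb. Unless something else is named, barriers are counted from the separated molecules and given in electronic energy, in the gas phase, at ωB97M-V/def2-TZVP//B3LYP-D3(BJ)/def2-SVP. The calculation gives a barrier that comes to 14.3 kcal/mol above the separated molecules, in electronic energy at ωB97M-V/def2-TZVP//B3LYP-D3(BJ)/def2-SVP in the gas phase.

Where does the step end? The product `C[S@@](=O)/C=C/C(C)(C)CC#N` closes it with a -31.6 kcal/mol reaction energy between the separate, relaxed molecules of the two sides, in electronic energy at ωB97M-V/def2-TZVP//B3LYP-D3(BJ)/def2-SVP in the gas phase.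

What does it cost to bend each partner into shape, and what comes back once they interact? The 18.7 kcal/mol of electronic energy to distort partner A, the 17.2 kcal/mol of electronic energy to distort partner B and the electronic interaction energy of -27.3 kcal/mol between them add up to the barrier of 8.6 kcal/mol in electronic energy above the separated molecules at B3LYP-D3(BJ)/def2-SVP in the gas phase.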